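Two bonds have to break in `CC[O:1][C@@:5]1(COC(C)C)[N:8]=[N:4]1>>CC[O:1][C:5]COC(C)C.[N:8]#[N:4]`: C5-N8 and C5-N4. None forms as drawn. C5 carries the ethoxy oxygen O1 and an isopropoxymethyl side chain, and in the reactant it closes a three-membered ring with N8 and N4, which are joined by a double bond. On the product side those two nitrogens stand apart as a free molecule with a triple bond, and C5 remains with O1 and the side chain as its two neighbours.

As drawn, from left to right, this step is a loss of dinitrogen from a diazirine to a carbene.

Where do the structures behind the energies come from? The saddle point and the minima on both sides were optimised at B3LYP-D3(BJ)/def2-SVP in the gas phase. Every other level here is a single point on those geometries.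

How high is the barrier at the level of the geometries, and what separates the two sides of the step? Barriers are counted from the reactant at its lowest located minimum; unless something else is named they are given in electronic energy, in the gas phase, at B3LYP-D3(BJ)/def2-SVP. The calculation finds a barrier of 25.1 kcal/mol at B3LYP-D3(BJ)/def2-SVP in the gas phase, in electronic energy, above the reactant at its lowest located minimum. For the step as a whole, it arrives at a 3.5 kcal/mol reaction energy at B3LYP-D3(BJ)/def2-SVP in the gas phase, in electronic energy, between the separate, relaxed molecules of the two sides.

What comes out when the basis set alone is changed? On those geometries the calculation returns a barrier of 23.3 kcal/mol at B3LYP-D3(BJ)/6-31G(d)//B3LYP-D3(BJ)/def2-SVP in the gas phase, in electronic energy, above the reactant at its lowest located minimum. Beside it stands a 3.5 kcal/mol reaction energy at B3LYP-D3(BJ)/6-31G(d)//B3LYP-D3(BJ)/def2-SVP in the gas phase, in electronic energy, between the separate, relaxed molecules of the two sides. With B3LYP-D3(BJ)/def2-SVP as the reference, B3LYP-D3(BJ)/6-31G(d)//B3LYP-D3(BJ)/def2-SVP gives a barrier, counted from the reactant at its lowest located minimum, that is 1.8 kcal/mol lower, in electronic energy in the gas phase.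

What comes out at the two levels that differ from the level of the geometries in both functional and basis set? Take M06-2X/def2-TZVP next. On the same geometries it yields a barrier of 29.9 kcal/mol at M06-2X/def2-TZVP//B3LYP-D3(BJ)/def2-SVP in the gas phase, in electronic energy, above the reactant at its lowest located minimum. For the two sides, the calculation has a 1.1 kcal/mol reaction energy at M06-2X/def2-TZVP//B3LYP-D3(BJ)/def2-SVP in the gas phase, in electronic energy, between the separate, relaxed molecules of the two sides. With B3LYP-D3(BJ)/def2-SVP as the reference, M06-2X/def2-TZVP//B3LYP-D3(BJ)/def2-SVP gives a barrier, counted from the reactant at its lowest located minimum, that is 4.8 kcal/mol higher, in electronic energy in the gas phase.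

And at ωB97X-D/def2-TZVP, on the same geometries? Here the saddle point stands at a barrier of 28.7 kcal/mol at ωB97X-D/def2-TZVP//B3LYP-D3(BJ)/def2-SVP in the gas phase, in electronic energy, above the reactant at its lowest located minimum. The step itself comes to a 0.6 kcal/mol reaction energy at ωB97X-D/def2-TZVP//B3LYP-D3(BJ)/def2-SVP in the gas phase, in electronic energy, between the separate, relaxed molecules of the two sides. With B3LYP-D3(BJ)/def2-SVP as the reference, ωB97X-D/def2-TZVP//B3LYP-D3(BJ)/def2-SVP gives a barrier, counted from the reactant at its lowest located minimum, that is 3.6 kcal/mol higher, in electronic energy in the gas phase.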